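`O=c1ccn([C@@H]2[C@@H](O)CCC2)c2nc([O:7][C@H:5]3[CH2:4][CH2:6][C@H:8]([Cl:3])[CH2:1][CH2:2]3)nc(N)c21`

Same on both sides of this step: every bond, the fused bicyclic core, the amino group, the hydroxycyclopentyl group on its ring nitrogen, the ether link O7-C5 and the chlorine link Cl3-C8. Here is the molecule: `O=c1ccn([C@@H]2[C@@H](O)CCC2)c2nc([O:7][C@H:5]3[CH2:4][CH2:6][C@H:8]([Cl:3])[CH2:1][CH2:2]3)nc(N)c21` The moving part is the ring C5-C2-C1-C8-C6-C4, with the ether oxygen on C5 and the chlorine on C8, at opposite corners. No bond forms or breaks: this is a cyclohexane ring passing out of its chair. O7 on C5 is axial and Cl3 on C8 is axial in the starting chair. A chair with an axial group need not be the lower of the ring's two chairs. The two minima are a chair and a twist-boat. Energies and coordinates come from the neural network potential OrbMol v2.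

The forecaster read the labels as placing the two groups at opposite ends of the ring, which made this the diaxial chair and the less favoured of the pair. Each axial group was seen as pressed by ring hydrogens on its own face, though the forecaster judged the chlorine's contact mild on account of its long bond and the ether oxygen small at the ring, its heavy heteroaromatic group free to turn outward. Starting from the unsubstituted ring, the forecaster reckoned that tilting the groups outward would release part of this strain and pull down both the barrier and the twist-boat, though not fully, as some relief arrived only late along the path. Against that, the forecaster weighed the antiparallel carbon–oxygen and carbon–chlorine dipoles, a small gas-phase stabilisation partly lost on twisting, and the torsional eclipsing around the ring, which the substituents hardly touched. The bicyclic core and the hydroxycyclopentyl group were treated as spectators, with at most a slight turn about the oxygen linkage. The call was a barrier slightly below the parent ring's and a twist-boat somewhat under the parent's height above the start.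

Now the calculation. The measure is gas-phase electronic energy, from the starting form, unless said otherwise. The step from the chair to the transition state carries a barrier of 11.6 kcal/mol in electronic energy. The path started from one initial conformer. The guess for the barrier in electronic energy, 9.8 kcal/mol, proved 1.8 kcal/mol too low. With thermal terms added, the same path carries a barrier of 11.7 kcal/mol in free energy at 298 K, low modes treated after Grimme. Counted from the start, the final form is 6.2 kcal/mol higher in electronic energy. The guess for the end minus the start in electronic energy, 4.9 kcal/mol, was 1.3 kcal/mol too low. In free energy at 298 K, the end minus the start is 5.9 kcal/mol. The path also carries a return barrier of 5.4 kcal/mol in electronic energy. In the chair the total pucker of the ring is 0.54 Å, at the saddle point 0.57 Å, in the twist-boat 0.79 Å. The potential approximates ωB97M-V/def2-TZVPD. The ring is left in the twist-boat here, with O7 still on C5 and Cl3 still on C8. The step stops before the other chair, which was left out.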